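A: In `O=[C:7]1[CH2:6][CH:5]=[CH:1][C@H:3](Cc2ccccc2)[O:4]1`, C3 carries the benzyl group and is bonded to the ring oxygen O4 and to C1. O4 is joined to the carbonyl carbon C7, which bears the second oxygen. The drawn ring has six atoms.

B: And the other side of the ring?

A: C6 is the methylene group between C7 and C5. C5 and C1 share the ring's double bond. The phenyl ring stands outside the reacting ring, one carbon away from C3.

B: Then what must change?

A: C6-C7 breaks and C3-O4 breaks. O4-C7 rises to a double bond, so C7 leaves with both of its oxygens as carbon dioxide. C5-C1 drops to a single bond. C1-C3 rises to a double bond, and C6-C5 rises to a double bond. The diene that remains is `[CH2:6]=[CH:5]/[CH:1]=[CH:3]\Cc1ccccc1`, with C6 as its methylene end and the benzyl group on C3.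

B: What would one expect from the structures alone?

A: The forecaster pictured a single cyclic transition state with both ring bonds lengthening at once. It reasoned that a reverse cycloaddition should run through one such structure.

B: Would the two breaking bonds behave alike?

A: The forecaster judged that stretching C3-O4 would be cheap. It expected partial positive character on C3 to spread into the neighbouring pi system. The forecaster expected C6-C7 to lag because that bond would get no comparable relief until the diene was nearly formed. It concluded that C3-O4 would lead. The transition state should lie roughly midway with both ring bonds stretched.

B: And the height?

A: The forecaster reasoned from the strong heating that this loss of carbon dioxide would need, and it thought the benzyl group would lower the barrier a little.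

B: Then let us walk the path. On what terms do we count?

A: Energies are given in electronic energy at B3LYP-D3(BJ)/def2-SVP in the gas phase, unless something else is named, and a barrier is counted from the minimum at the reactant end of the path. Bond orders are Wiberg bond orders in the IAO basis and charges are IAO charges.

B: Take the two ring bonds on the climb. Where do they stand?

A: 49% into the stretch of the path in which the bonds change, the electronic energy at B3LYP-D3(BJ)/def2-SVP in the gas phase stands at 42.2 kcal/mol above the minimum at the reactant end of the path; C6-C7 is 1.71 Å long (bond order 0.70), C3-O4 is 2.18 Å long (0.34).

B: How high is the top?

A: The calculation finds a barrier of 43.0 kcal/mol in electronic energy above the minimum at the reactant end of the path at B3LYP-D3(BJ)/def2-SVP in the gas phase. Beside it stands a barrier of 49.7 kcal/mol in electronic energy above the minimum at the reactant end of the path at ωB97M-V/def2-TZVP//B3LYP-D3(BJ)/def2-SVP in the gas phase. On the height, the blind forecast of 38.0 kcal/mol for the barrier in electronic energy above the minimum at the reactant end of the path at B3LYP-D3(BJ)/def2-SVP in the gas phase was 5.0 kcal/mol too low.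

B: Where on the path does that top lie?

A: The transition state comes at 55% of the stretch of the path in which the bonds change. The blind forecast that the transition state would be central holds: judged by how far the bond changes have come, the transition state is central.

B: Do the ring bonds change one after the other?

A: As for the sequence, the forecast that C3-O4 would change before C6-C7 along the path holds: along the path C3-O4 changes before C6-C7. C3-O4 is half changed at 41% of the stretch of the path in which the bonds change, and C6-C7 is half changed at 62% of that stretch. C3-O4 is further along than C6-C7 at the transition state.

B: And the overall shape of the path?

A: The blind forecast that the path would run in one stage holds: the path runs in one stage.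

B: What remains of the two ring bonds towards the product end?

A: 95% into the stretch of the path in which the bonds change, the electronic energy at B3LYP-D3(BJ)/def2-SVP in the gas phase stands at 24.4 kcal/mol above the minimum at the reactant end of the path; C6-C7 is 2.31 Å long (bond order 0.10), C3-O4 is 2.49 Å long (0.02).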